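`CCC[C:1]([CH:9]=[CH2:3])=[CH2:4].NC(=O)[CH:6]=[CH2:5]`

Let us begin with what stays the same in both reactions. The diene is `CCC[C:1]([CH:9]=[CH2:3])=[CH2:4]` each time, with its propyl group on C1, and each time two bonds form, C3-C6 and C4-C5, closing a six-membered ring. We draw the carbamoyl reaction on the board: `CCC[C:1]([CH:9]=[CH2:3])=[CH2:4].NC(=O)[CH:6]=[CH2:5]>>CCC[C:1]1=[CH:9][CH2:3][C@@H:6](C(N)=O)[CH2:5][CH2:4]1`. On the diene side, C9-C1 rises to a double bond, while C3-C9 and C1-C4 drop to single bonds, and on the partner side C6-C5 drops to a single bond.

Now the one change. One partner is `[CH2:5]=[CH:6]C(N)=O`, the carbamoyl member, and the other is `[CH2:5]=[CH:6]C=O`, the formyl member. The group that varies stands on C6, and C6 is itself an atom that gains a bond, in C3-C6. Its neighbour C5 gains the other one, in C4-C5. What does this swap do to the barrier? What does it do to each new bond, and to how evenly the two of them form?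

The setting, unless another is named: electronic energy, ωB97M-V/def2-TZVP//B3LYP-D3(BJ)/def2-SVP, the gas phase, with a barrier measured from the separated molecules. With that settled, the calculation finds that from the formyl member to the carbamoyl member the barrier in electronic energy above the separated molecules at ωB97M-V/def2-TZVP//B3LYP-D3(BJ)/def2-SVP in the gas phase goes up by 1.2 kcal/mol, from 15.3 kcal/mol to 16.5 kcal/mol.

Let us look at each transition state, taking the bond to the carbon that carries the group. How long is C3-C6 there? In the optimised structures, C3-C6 at the transition state of the formyl member, 2.62 Å, is longer than that bond at the transition state of the carbamoyl member, 2.42 Å. We move to the neighbouring carbon and ask the same of C4-C5. C4-C5 at the transition state of the carbamoyl member, 2.15 Å, is longer than that bond at the transition state of the formyl member, 2.04 Å. Within the formyl member, C4-C5 at the transition state of the formyl member, 2.04 Å, is shorter than C3-C6, 2.62 Å. Within the carbamoyl member, C3-C6 at the transition state of the carbamoyl member, 2.42 Å, is longer than C4-C5, 2.15 Å.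

We turn from distances to bonding. The bond orders are of Wiberg's kind, in the IAO basis, at B3LYP-D3(BJ)/def2-SVP. How far have the two new bonds come? The mean share of their change in bond order that the two forming bonds have made at the transition state of the formyl member, 34%, and that at the transition state of the carbamoyl member, 34%, are about the same. Taken one at a time in the formyl member, C4-C5 is further along than C3-C6 at the transition state of the formyl member. How evenly do they change? The synchronicity at the transition state of the carbamoyl member, 0.79, is larger than that at the transition state of the formyl member, 0.59. As for the place of the saddle point on the path, the transition state is early in both members. Where does the step end? The reaction energy in electronic energy between the separate, relaxed molecules of the two sides at ωB97M-V/def2-TZVP//B3LYP-D3(BJ)/def2-SVP in the gas phase for the formyl member, -46.0 kcal/mol, is higher than that for the carbamoyl member, -48.0 kcal/mol.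

We glance back at the barriers once more: the barrier in electronic energy above the separated molecules at B3LYP-D3(BJ)/def2-SVP in the gas phase for the formyl member, 7.9 kcal/mol, and that for the carbamoyl member, 8.9 kcal/mol, are about the same. Does the C3-C6 distance go along with the barrier here?

In this pair the lower barrier in electronic energy above the separated molecules at ωB97M-V/def2-TZVP//B3LYP-D3(BJ)/def2-SVP in the gas phase goes with the longer C3-C6 distance at the transition state.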